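What sits on the reacting atoms can be read straight from the structures as drawn: `F[C:6](=[CH2:9])[CH:5]=[O:7].CCO[CH:1]=[CH2:2]>>CCO[C@@H:1]1[CH2:9][C:6](F)=[CH:5][O:7][CH2:2]1`. The step drawn here, read from left to right, is a hetero-Diels-Alder reaction of a heterodiene with an alkene.

Which atoms does the heterodiene bring? It is `F[C:6](=[CH2:9])[CH:5]=[O:7]`, and its four reacting atoms run C9, C6, C5, O7. C9 is a methylene end, doubly bonded to C6. C6 carries a fluorine atom and is singly bonded to C5. C5 is the carbon of an aldehyde group: it carries one hydrogen and is doubly bonded to O7. The fluorine therefore stands on an inner atom of the heterodiene, right next to the methylene end.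

And the alkene? It is `CCO[CH:1]=[CH2:2]`. C1 carries an ethoxy group, attached through its oxygen, and one hydrogen. C2, at the other end of the double bond, is a methylene end.

Which ends meet? Two bonds form, C9-C1 and O7-C2. The methylene end of the heterodiene joins the carbon with the ethoxy group, and the aldehyde oxygen joins the methylene end of the alkene. At the transition state the reacting atoms form a ring of six atoms, and the shape is exo.

What becomes of the three double bonds? C9-C6, C5-O7 and C1-C2 each drop to a single bond, while C6-C5 rises to a double bond. No bond breaks.

What is new in the product? The molecule `CCO[C@H:1]1[CH2:2][O:7][CH:5]=[C:6](F)[CH2:9]1` holds a six-membered ring with O7 as its one oxygen atom. C9 and C2 are now ring methylene groups, C1 is a stereocentre bearing the ethoxy group and one hydrogen, C6 bears the fluorine, and C5 bears its hydrogen.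

On geometries from B3LYP-D3(BJ)/def2-SVP throughout: electronic energies in the gas phase, with barriers from the separated molecules. Between B3LYP-D3(BJ)/def2-SVP and B3LYP-D3(BJ)/def2-TZVP this step's barrier moves by +4.1 kcal/mol: from 26.8 kcal/mol to 30.9 kcal/mol. Over 153 steps of the class, computed alike, that change has a median of +3.8 kcal/mol; its middle eight tenths run from +3.0 kcal/mol to +4.5 kcal/mol: this step lies inside that span. In eight of ten or more of these steps the class's median, added to the barrier at B3LYP-D3(BJ)/def2-SVP, gave the barrier at B3LYP-D3(BJ)/def2-TZVP to within 0.8 kcal/mol: on a next step of the class computed alike allow for that much. On this step itself 26.8 kcal/mol with the median added gives 30.6 kcal/mol, 0.3 kcal/mol from the 30.9 kcal/mol at B3LYP-D3(BJ)/def2-TZVP: within that allowance.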